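Problem. The reaction is `N[O:6][CH3:3].C[C:5](C)=[CH:8]O>>C[C:5](C)([C@@H:8](O)[O:6]N)[CH3:3]`, in which `[CH3:3][O:6]N` and `C[C:5](C)=[CH:8]O` give the single product `C[C:5](C)([CH3:3])[C@@H:8](O)[O:6]N`. How high is the barrier, and what are the lengths of C3-C5, O6-C8 and C3-O6 at the transition state? The energies are electronic energies at B3LYP-D3/TZVP in the gas phase, each side as the set optimised it, each molecule on its own: the energies and the saddle point come from the RGD1 data set, which assigned the saddle point to this reaction with a trained classifier and reports no path followed from it at a DFT level. Ours are the bond orders (Wiberg, IAO basis) and the IAO charges, at B3LYP-D3(BJ)/def2-SVP on the set's geometries.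

Solution. The structures settle which bonds change. In the reactant the methyl carbon C3 is bonded to O6, which also carries the amino group. In the other reactant C5 bears two methyl groups and is doubly bonded to C8, which bears the hydroxyl group. In the product C3 sits on C5 and O6 sits on C8. C3-C5 forms, O6-C8 forms, C3-O6 breaks, and C5-C8 drops to a single bond. The reacting atoms C3, O6, C8 and C5 form a ring of four atoms at the transition state.

What would one expect for such a ring? The forecaster reasoned that a four-centre addition of a single bond to an alkene has poor orbital overlap. It reasoned that the methyl group could not approach C5 from its back side, so the barrier should be very large. The forecaster thought that the hydroxyl group would make C5 ready to take up the methyl group, and that the amino group would make O6 a better nucleophile toward C8. An energy release from trading the double bond for two single bonds was expected to trim the barrier slightly. The forecaster pictured a tight transition state, with C3-O6 stretched and O6-C8 expected to be somewhat the shorter of the two.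

For the height, the calculation gives a barrier of 63.5 kcal/mol above the separate reactants. On that height: the blind forecast of 58.0 kcal/mol for the barrier lies 5.5 kcal/mol under the calculated value. The two sides differ by a -33.3 kcal/mol reaction energy. The back reaction faces a reverse barrier of 96.8 kcal/mol above the product.

The geometry of the ring comes next. The optimised saddle point has lengths of 2.38 Å for C3-C5 and 1.87 Å for O6-C8 and 2.03 Å for C3-O6 at the transition state. The forecast of 1.95 Å for O6-C8 is 0.08 Å longer than the calculated value and counts as a hit. For the breaking bond, the forecast of 2.05 Å for C3-O6 is 0.02 Å longer than the calculated value and counts as a hit. How far have the bonds changed there? The three forming and breaking bonds have made 47% of their change in bond order on average, and this is a central transition state. On the two forming bonds: at the transition state, O6-C8 and C3-C5 are about equally far along.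

In short: a barrier of 63.5 kcal/mol above the separate reactants at B3LYP-D3/TZVP; C3-C5 at 2.38 Å and O6-C8 at 1.87 Å and C3-O6 at 2.03 Å at the transition state. A second calculation, at the more reliable ωB97M-V/def2-TZVP//B3LYP-D3(BJ)/def2-SVP and with each molecule at its lowest located minimum, gives this step a forward barrier of 73.4 kcal/mol.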